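`FC(F)(F)[C:2]#[N+:5][O-:1].C[C:3]1=[CH:9]CCCC1=O>>C[C@@:3]12C(=O)CCC[C@@H:9]1[C:2](C(F)(F)F)=[N:5][O:1]2`

`FC(F)(F)[C:2]#[N+:5][O-:1].O=C1CCC[CH:9]=[C:3]1Cl>>O=C1CCC[C@@H:9]2[C:2](C(F)(F)F)=[N:5][O:1][C@:3]12Cl`

As drawn, from left to right, either reaction is a 1,3-dipolar cycloaddition of a nitrile oxide to an alkene.

What stays the same in both reactions is the nitrile oxide. It is a chain of three atoms, C2, N5 and O1, with a trifluoromethyl group on C2, a formal positive charge on N5 and a formal negative charge on O1. Its partner in the methyl member and in the chloro member is a six-membered carbon ring holding a ketone. The ring double bond is C9-C3. C3 is joined directly to the carbonyl carbon, C9 carries one hydrogen, and three methylene groups complete the ring between C9 and the carbonyl carbon.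

Two bonds form, C2-C9 and O1-C3. No bond is drawn as breaking outright. C9-C3 drops to a single bond, and C2-N5 goes from a triple bond to a double bond.

The one group that is changed sits on C3: the methyl member has a methyl group there, and the chloro member has a chlorine atom. C3 is itself a reacting atom, the one that gains the bond to O1.

Each product has a new ring of five atoms, O1, N5, C2, C9 and C3, fused to the six-membered ring along C9-C3. The ketone is untouched. C3 ends up bonded to O1, C9, the carbonyl carbon and the methyl group or chlorine atom.

Both levels are asked on one set of geometries, optimised at B3LYP-D3(BJ)/def2-SVP; the zero of both barriers is the separated molecules; the numbers compared are electronic energies in the gas phase; which barrier is the lower is said only for gaps over 1.0 kcal/mol.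

The methyl member's barrier stands at 4.8 kcal/mol and the chloro member's at 7.1 kcal/mol at B3LYP-D3(BJ)/def2-SVP: the two lie 2.3 kcal/mol apart, and the methyl member has the lower barrier.

At ωB97M-V/def2-TZVP the barrier is 10.7 kcal/mol for the methyl member and 13.2 kcal/mol for the chloro member; the gap is 2.5 kcal/mol, and the lower barrier is the methyl member's.

From B3LYP-D3(BJ)/def2-SVP to ωB97M-V/def2-TZVP the methyl member's barrier moves by +5.9 kcal/mol and the chloro member's by +6.1 kcal/mol; the gap, the chloro member's barrier less the methyl member's, goes from +2.3 kcal/mol to +2.5 kcal/mol: a move of 0.2 kcal/mol.

Across 781 counted pairs of 884 reactions in this class, the median size of a barrier's move is 4.8 kcal/mol, that of a gap's move 0.3 kcal/mol; 0.6 kcal/mol or less holds for eight of ten gaps; the order that is called at B3LYP-D3(BJ)/def2-SVP, in 445 pairs, stands at ωB97M-V/def2-TZVP in 409, is turned round in none and is too close to call in 36; the count holds this pair too.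

Turning to a further pair of the class, the gap at ωB97M-V/def2-TZVP is usually found within 0.6 kcal/mol of the gap at B3LYP-D3(BJ)/def2-SVP; a single barrier is another matter: its median move, 4.8 kcal/mol, is at least twice the gap's, 0.3 kcal/mol; what is counted is how the change of level carries through a pair, not the error of either level.

This pair's own move of the gap, 0.2 kcal/mol, lies within the 0.6 kcal/mol of eight in ten; and the order stands: the lower barrier is the methyl member's at B3LYP-D3(BJ)/def2-SVP and at ωB97M-V/def2-TZVP.

How often such an estimate holds was counted on some computed cases of the class; for further cases it may hold less often.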